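`C[O:8][N:4](C)[NH:7][NH:5]C`

N4 bears a methyl group and the methoxy group, whose oxygen is O8, and it is bonded to N7. N7 bears one hydrogen and the methylamino group, whose nitrogen is N5, and N5 carries one hydrogen and a methyl group. The step as drawn is `C[O:8][N:4](C)[NH:7][NH:5]C>>C[O:8][NH:7][N:4](C)[NH:5]C`. Comparing the two sides, N4-O8 and N7-N5 break, while N4-N5 and N7-O8 form. The methoxy group thus moves from N4 to N7, and the methylamino group moves from N7 to N4. The bond that joins N4 to N7 stands on both sides, and the methyl group stays on N4. At the transition state the reacting atoms form a ring of four atoms.

The forecaster pictured the two groups walking past each other across the retained bond. The forecaster reasoned that both groups would have to bridge that bond at once, and it reasoned that lone pairs on nitrogen and oxygen would repel one another there. The forecaster expected that repulsion to set the height of the barrier. The forecaster reasoned that the two ends would hold the same kinds of bonds, and it expected a central transition state. The forecaster judged the nitrogen-oxygen bond to be the weaker of the two that break, and it expected N4-O8 to change before N7-O8. The forecaster expected the oxygen to migrate ahead of the nitrogen, and it pictured two stages along a path with one saddle point.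

Barriers are counted from the minimum at the reactant end of the path; unless something else is named they are given in electronic energy, in the gas phase, at B3LYP-D3(BJ)/def2-SVP. The bond orders are of Wiberg's kind, in the IAO basis and the charges are IAO charges. The bonds to watch are N4-O8 and N7-N5: in the calculation, at 2% of the stretch of the path in which the bonds change the electronic energy at B3LYP-D3(BJ)/def2-SVP in the gas phase is 34.6 kcal/mol above the minimum at the reactant end of the path, with N4-N5 at 2.07 Å (bond order 0.10), N7-O8 at 2.28 Å (0.02), N7-N5 at 1.41 Å (1.00), N4-O8 at 1.75 Å (0.79).

Where does the transition state lie? The transition state lies at 50% of the stretch of the path in which the bonds change. The blind forecast that the transition state would be central holds: judged by how far the bond changes have come at the transition state, 49% on average (under 40% early, over 60% late), the transition state is central; the per cent of the stretch says where it lies on the way, which is another measure. How high does the path reach? The saddle point stands at an 84.2 kcal/mol barrier in electronic energy above the minimum at the reactant end of the path at ωB97M-V/def2-TZVP//B3LYP-D3(BJ)/def2-SVP in the gas phase. The path itself peaks with an 81.1 kcal/mol barrier in electronic energy above the minimum at the reactant end of the path at B3LYP-D3(BJ)/def2-SVP in the gas phase. The blind forecast of 45.0 kcal/mol for the barrier in electronic energy above the minimum at the reactant end of the path at B3LYP-D3(BJ)/def2-SVP in the gas phase was 36.1 kcal/mol too low.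

Do the bonds change together or one after the other? Along the path N7-N5 lags behind N4-O8. The blind forecast that N4-O8 would change before N7-O8 along the path holds: along the path N7-O8 lags behind N4-O8. For the two bonds at O8, N4-O8 is half changed at 32% of the stretch of the path in which the bonds change, and N7-O8 is half changed at 68% of that stretch. At N5, N4-N5 is half changed at 43% of that stretch, and N7-N5 is half changed at 59% of that stretch. Along the path N4-N5 changes before N7-O8. The blind forecast that the path would run in two stages does not hold: along the path the bonds change in one stage.

Turning to N4-N5 and N7-O8, at 77% of the stretch of the path in which the bonds change the electronic energy at B3LYP-D3(BJ)/def2-SVP in the gas phase is 55.4 kcal/mol above the minimum at the reactant end of the path, with N4-N5 at 1.50 Å (bond order 0.93), N7-O8 at 1.89 Å (0.62), N7-N5 at 1.85 Å (0.29), N4-O8 at 2.29 Å (0.02). At 77% of that stretch the path is not yet at its end: the energy there lies 55.3 kcal/mol above the minimum at the product end of the path. The calculation gives a reaction energy of 0.1 kcal/mol in electronic energy between the minima at the two ends of the path at B3LYP-D3(BJ)/def2-SVP in the gas phase.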